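`O=[c:7]1[o:2][n:3][c:6]([CH2:1]CC2CCC2)[o:9]1`

Start with what you can read off the drawing, and ask what sits on each atom of the ring. C6 carries the side chain, attached through the methylene carbon C1; beyond C1 come a second methylene and then a cyclobutyl group. C7 carries a carbonyl oxygen outside the ring. N3 and O2 carry no group at all, and neither does O9. Here is the step as drawn: `O=[c:7]1[o:2][n:3][c:6]([CH2:1]CC2CCC2)[o:9]1>>O=[C:7]=[O:2].C1CC(C[CH2:1][N:3]=[C:6]=[O:9])C1`. The step drawn here, read from left to right, is a loss of carbon dioxide from a dioxazolone to an isocyanate (the Lossen type).

What is the reactant, then? It is a five-membered ring of two carbons, two oxygens and one nitrogen. Walk round it: C7, O2, N3, C6, O9, and back to C7. On the right of the arrow stand two molecules, carbon dioxide and an isocyanate that still holds the cyclobutyl group.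

Which bonds change? Three bonds break: N3-O2, C7-O9 and C1-C6. One bond forms: C1-N3. Look at the ring: with N3-O2 and C7-O9 broken, it is open at two places, and C7 comes away with O2 and its carbonyl oxygen as carbon dioxide. In that molecule O2-C7 rises to a double bond.

And the side chain? C1-C6 breaks, and the new bond C1-N3 puts the methylene carbon on nitrogen. C6 now bears N3 and O9 and no carbon, and C6-O9 rises to a double bond.

Gas phase, electronic energies, barriers from the reactant at its lowest located minimum; the geometries come from B3LYP-D3(BJ)/def2-SVP. 39.8 kcal/mol at B3LYP-D3(BJ)/def2-SVP, 35.7 kcal/mol at B3LYP-D3(BJ)/def2-TZVP: this step's barrier moves by -4.1 kcal/mol between the two. In its class, 132 steps computed alike, the same change comes to -3.9 kcal/mol in the median and to between -4.5 kcal/mol and -3.1 kcal/mol in eight of ten: this step lies inside that span. The barrier at B3LYP-D3(BJ)/def2-SVP with the class's median added came within 0.8 kcal/mol of the barrier at B3LYP-D3(BJ)/def2-TZVP in eight of ten or more of these steps: allow for as much on a next step of the class. Tried on this step: 35.9 kcal/mol expected, 35.7 kcal/mol found at B3LYP-D3(BJ)/def2-TZVP: off by 0.2 kcal/mol, inside the allowance. B3LYP-D3(BJ)/def2-TZVP puts this step's barrier too low: on the same geometries ωB97M-V/def2-TZVP gives 42.9 kcal/mol.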